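The forecaster thought of a pair of carboxylic acids on first sight of the structures. The step as drawn: `O=C(C[C:7](=[O:4])[OH:8])C(F)(F)F.[O:1]=[CH:9][OH:10]>>O=C(C[C:7]([OH:4])=[O:8])C(F)(F)F.[OH:1][CH:9]=[O:10]`. As drawn, from left to right, this step is a tautomerisation by a 1,3-proton shift over a carboxylic acid. Partner A is `O=C(O)CC(=O)C(F)(F)F`, which bears O4, H8, C7 and O8, and partner B is `O=CO`, which bears O1, H10, C9 and O10.

Reading the drawing: C7 carries O4 and O8, C9 carries O1 and O10, and C7 is joined through a methylene to a ketone carbon that bears the trifluoromethyl group. H8-O8 and H10-O10 break; H8-O1 and O4-H10 form. O8-C7 and C9-O10 each rise to a double bond, while C7-O4 and O1-C9 each drop to a single bond. Read without labels, each product is the same molecule as the partner it came from.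

The forecaster reasoned that H8 and H10 would be the only atoms really on the move. It thought each carbon-oxygen double bond would simply relocate within its own carboxyl group. The forecaster argued that a relay of this kind would have a small electronic barrier and that the protons would move in a flat, well-matched potential. It judged that the free-energy cost would come chiefly from bringing the two molecules into one cyclic pair. It reasoned that the trifluoromethyl group and the ketone would pull electrons through the methylene and make H8 more acidic. It thought formic acid would still be a fairly strong acid, which would keep the partners reasonably matched. The forecaster expected both protons to sit near the midpoints of their oxygen-oxygen lines. H8 should have travelled a bit further toward O1 and given the shorter forming bond, while H10 should lag slightly and leave O4-H10 a little longer. With neither proton clearly on one side, the transition state should be central.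

Now the calculation. What follows is free energy (harmonic, 1 M) at ωB97M-V/def2-TZVP on geometries from B3LYP-D3(BJ)/ma-def2-SVP (with p functions on hydrogen) in a conductor-like polarizable continuum model of water wherever nothing else is named, with each barrier counted from the separated molecules; the geometries were optimised in that medium too. The two sides of the step come out with a 0.0 kcal/mol reaction energy in free energy (harmonic, 1 M) between the separate, relaxed molecules of the two sides at ωB97M-V/def2-TZVP//B3LYP-D3(BJ)/ma-def2-SVP (with p functions on hydrogen) in a conductor-like polarizable continuum model of water.

How high is the climb from the separated molecules? The calculation returns a barrier in free energy (harmonic, 1 M) above the separated molecules at M06-2X/def2-TZVP//B3LYP-D3(BJ)/ma-def2-SVP (with p functions on hydrogen) in a conductor-like polarizable continuum model of water that comes to 2.8 kcal/mol. Next stands a barrier in free energy (harmonic, 1 M) above the separated molecules at ωB97M-V/def2-TZVP//B3LYP-D3(BJ)/ma-def2-SVP (with p functions on hydrogen) in a conductor-like polarizable continuum model of water that comes to 4.0 kcal/mol. The blind forecast of 8.0 kcal/mol for the barrier in free energy (harmonic, 1 M) above the separated molecules at ωB97M-V/def2-TZVP//B3LYP-D3(BJ)/ma-def2-SVP (with p functions on hydrogen) in a conductor-like polarizable continuum model of water lies 4.0 kcal/mol over the calculated value.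

What do the two partners pay at the saddle point? The electronic distortion energy of partner A at B3LYP-D3(BJ)/ma-def2-SVP (with p functions on hydrogen) in a conductor-like polarizable continuum model of water, 32.5 kcal/mol, is larger than that of partner B, 15.9 kcal/mol. Set against these stands an electronic interaction energy of -55.1 kcal/mol between the two distorted partners at the transition state at B3LYP-D3(BJ)/ma-def2-SVP (with p functions on hydrogen) in a conductor-like polarizable continuum model of water.

On to the forming bonds. The optimised structure has H8-O1 at 1.15 Å at the transition state. The forecast of 1.17 Å for H8-O1 is 0.02 Å longer than the calculated value and counts as a hit. The second forming bond appears as O4-H10 at 1.29 Å. The forecast of 1.24 Å for O4-H10 is 0.05 Å shorter than the calculated value and counts as a hit. For the breaking bonds, H10-O10 at the transition state, 1.15 Å, is shorter than H8-O8, 1.28 Å.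

By bond order is meant the Wiberg bond order in the IAO basis, by charge the IAO charge, at B3LYP-D3(BJ)/ma-def2-SVP (with p functions on hydrogen). Across the pair, partner A has taken up 0.09 e of charge at the transition state, and partner B has given up 0.09 e of charge at the transition state. The frontier orbitals line up this way: the gap from the HOMO of partner B to the LUMO of partner A at B3LYP-D3(BJ)/ma-def2-SVP (with p functions on hydrogen), 6.0 eV, is smaller than the gap from the HOMO of partner A to the LUMO of partner B at B3LYP-D3(BJ)/ma-def2-SVP (with p functions on hydrogen), 7.6 eV.

How far has each bond come? Around H8, H8-O1 has made 61% of its change in bond order at the transition state, and H8-O8 has made 59% of its change in bond order. Around H10, O4-H10 has made 41% of its change in bond order, and H10-O10 has made 38% of its change in bond order. The four forming and breaking bonds have made 50% of their change in bond order on average, with a synchronicity of 0.86 at the transition state. The blind forecast that the transition state would be central holds: this is a central transition state.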